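For the step `COC(=O)[C:3]#[N+:6][N-:5]C.COC(=O)C[N:4]=[CH2:1]>>COC(=O)C[N:4]1[C:3](C(=O)OC)=[N:6][N:5](C)[CH2:1]1`, which bonds change, in what sequence, and how high is the barrier?

C3-N4 and N5-C1 have to form, and the drawing shows no bond that breaks outright. C3-N6, drawn as a triple bond, ends as a double bond, and N4-C1 drops to a single bond. As drawn, from left to right, this step is a 1,3-dipolar cycloaddition of a nitrile imine to an imine. Partner A is `C[N-:5][N+:6]#[C:3]C(=O)OC`, which bears C3, N5 and N6, and partner B is `[CH2:1]=[N:4]CC(=O)OC`, which bears C1 and N4. Partner A carries a formal positive charge on N6 and a formal negative charge on N5. C3 and N5 are the two ends of the chain C3, N6, N5, and C1 and N4 are the two ends of the double bond of partner B, so each partner brings its two ends to the new ring. The product ring holds five atoms: C3, N6, N5, C1 and N4. C3 carries an ester group and N5 a methyl group. N4 carries a methylene that bears a second ester group, and C1 is a bare methylene end.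

The bond orders are of Wiberg's kind, in the IAO basis and the charges are IAO charges, at B3LYP-D3(BJ)/def2-SVP. How far have the two new bonds come at the saddle point, and does one of them change sooner? The saddle point has 2.17 Å for C3-N4 and 2.66 Å for N5-C1 at the transition state. The same structure shows a bond order of 0.24 for C3-N4 and a bond order of 0.11 for N5-C1. The two forming bonds have made 16% of their change in bond order on average, and the transition state is early. The bonds that the partners bring along show a bond order of 1.98 for C3-N6 at the transition state, a bond order of 1.83 for N4-C1 and a bond order of 1.51 for N5-N6. As for the sequence, along the path C3-N4 changes before N5-C1. The path runs in two stages through a single transition state, with no minimum between them.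

Which partner gives electrons on the way to this point? In the calculation, partner B has given up 0.06 e of charge at the transition state, and partner A has taken up 0.06 e of charge at the transition state. The frontier orbitals offer two pairings across the partners, and the gap from the HOMO of partner A to the LUMO of partner B at B3LYP-D3(BJ)/def2-SVP, 5.9 eV, and the gap from the HOMO of partner B to the LUMO of partner A at B3LYP-D3(BJ)/def2-SVP, 5.8 eV, are about the same.

What does it cost to bend each partner into shape? Unless something else is named, barriers are counted from the complex of the two partners and given in electronic energy, in the gas phase, at ωB97M-V/def2-TZVP//B3LYP-D3(BJ)/def2-SVP. For the two partners, the electronic distortion energy of partner A at B3LYP-D3(BJ)/def2-SVP in the gas phase, 11.4 kcal/mol, is larger than that of partner B, 1.4 kcal/mol. The pair in the computed structure shows an electronic interaction energy of -17.0 kcal/mol between the two distorted partners at the transition state at B3LYP-D3(BJ)/def2-SVP in the gas phase.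

How high is the step itself? The calculation gives a barrier that comes to 14.1 kcal/mol in electronic energy above the complex of the two partners at ωB97M-V/def2-TZVP//B3LYP-D3(BJ)/def2-SVP in the gas phase. And where does the step end, once the ring has closed? The computed path ends with a reaction energy of -54.7 kcal/mol in electronic energy between the minima at the two ends of the path at ωB97M-V/def2-TZVP//B3LYP-D3(BJ)/def2-SVP in the gas phase.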